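As drawn, the reaction is `N#Cc1cccc([C:5](=[CH2:2])[N-:6][N+:3]#[C:7]c2ccccc2)c1>>N#Cc1cccc([C:5]2=[N:6][N:3]=[C:7](c3ccccc3)[CH2:2]2)c1`, and a phenyl ring sits on C7, while C5 carries a benzene ring with a cyano group meta to C5. C2 is a methylene end with two hydrogens and no further group.

As drawn, from left to right, this step is a 1,5-electrocyclisation of an N-vinyl nitrile imine.

What does the reactant hold between these groups? It holds an open chain of five atoms: C2, C5, N6, N3, C7. C2 is joined to C5 by a double bond, and C5 is joined to N6 by a single bond. N6 bears a formal negative charge and is joined by a single bond to N3, which bears a formal positive charge. N3 is joined to C7 by a triple bond. The cyano group stands on the benzene ring, outside the chain, and its bonds stay as they are.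

Which bonds change? The two ends of the chain meet, and C7-C2 forms. It is the one new bond of the step, and no bond breaks. C5-C2 drops to a single bond. N6-C5 rises to a double bond. C7-N3 drops from a triple bond to a double bond.

What is new in the product? The new feature is a five-membered ring of three carbons and two neighbouring nitrogens, with a methylene group at C2 and the two aryl groups still in their places on C5 and C7. Both formal charges are gone.

On geometries from B3LYP-D3(BJ)/def2-SVP throughout: electronic energies in the gas phase, with barriers from the reactant at its lowest located minimum. 16.5 kcal/mol at B3LYP-D3(BJ)/def2-SVP, 13.3 kcal/mol at ωB97M-V/def2-TZVP: this step's barrier moves by -3.2 kcal/mol between the two. Eight of ten of the 100 steps of its class computed alike show a move between -4.6 kcal/mol and -2.9 kcal/mol, with a median of -3.4 kcal/mol: this step lies inside that span. For a next step of this class computed alike: add the class's median to the barrier at B3LYP-D3(BJ)/def2-SVP and allow for 1.2 kcal/mol: in eight of ten or more of these steps the sum lay that near the barrier at ωB97M-V/def2-TZVP. On this step itself 16.5 kcal/mol with the median added gives 13.1 kcal/mol, 0.2 kcal/mol from the 13.3 kcal/mol at ωB97M-V/def2-TZVP: within that allowance; without the median added the miss is 3.2 kcal/mol; this step is one of the 100 steps counted.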